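How high is the barrier of the step below, how long are its two breaking bonds at the transition state, and where on the path does that state stand? The forecaster could see the structures, the bonds that change, the level and the medium, but it could see no number of the calculation. The step as drawn is `COC(=O)C[c:7]1[n:1][s:4][c:5](=O)[o:2]1>>COC(=O)C[C:7]#[N+:1][S-:4].O=[C:5]=[O:2]`. The step drawn here, read from left to right, is a loss of carbon dioxide from a 1,3,4-oxathiazol-2-one to a nitrile sulfide.

The reactant holds a five-membered ring. Its atoms are C7, N1, S4, C5 and O2. C5 carries a carbonyl oxygen, and C7 carries the methylene group of the methyl ester. Two bonds break, C7-O2 and S4-C5. Carbon dioxide leaves with C5, O2 and the carbonyl oxygen, and the other fragment keeps C7, N1 and S4. C7-N1 is drawn as a triple bond in that fragment.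

The forecaster reasoned that the two ring bonds would break at once. The forecaster reasoned that carbon dioxide would supply the driving force. It reasoned that the nitrile sulfide would be stabilized only modestly. A step of that kind should be roughly thermoneutral to mildly exothermic, and its transition state should sit near the middle of the path. The forecaster thought the sulfur-carbon bond weaker and longer than the carbon-oxygen bond. It expected the sulfur-carbon bond to be stretched further at the transition state, and it expected both bonds to reach comparable fractional progress. The forecaster judged that the ester-bearing methylene group on C7 would raise the barrier only slightly. The forecaster judged that this ring would need heating well above room temperature, and it drew its barrier from that judgement.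

For the energies, energies are given in electronic energy at ωB97X-D/def2-TZVP//B3LYP-D3(BJ)/def2-SVP in the gas phase, unless something else is named, and a barrier is counted from the minimum at the reactant end of the path. The height of the climb is the next question. The barrier in electronic energy above the minimum at the reactant end of the path in the gas phase, always with the saddle point and the minima on both sides as optimised at B3LYP-D3(BJ)/def2-SVP, comes to 34.3 kcal/mol at B3LYP-D3(BJ)/def2-SVP, 34.0 kcal/mol at B3LYP-D3(BJ)/def2-TZVP, 40.2 kcal/mol at PBE0-D3(BJ)/def2-SVP, 40.4 kcal/mol at ωB97X-D/def2-SVP and 41.2 kcal/mol at ωB97X-D/def2-TZVP. The blind forecast of 32.0 kcal/mol for the barrier in electronic energy above the minimum at the reactant end of the path at ωB97X-D/def2-TZVP//B3LYP-D3(BJ)/def2-SVP in the gas phase was 9.2 kcal/mol too low.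

The two breaking bonds come next. For the carbon-oxygen bond, the optimised structures have C7-O2 at 1.36 Å at the reactant end of the path and C7-O2 at 2.04 Å at the transition state. The forecast of 1.95 Å for C7-O2 was 0.09 Å too short, which counts as a hit. For the sulfur-carbon bond, the same structures have S4-C5 at 1.79 Å at the reactant end of the path and S4-C5 at 2.23 Å at the transition state. The forecast of 2.30 Å for S4-C5 was 0.07 Å too long, which counts as a hit.

The place of the saddle point on the path remains. The bond orders are of Wiberg's kind, in the IAO basis and the charges are IAO charges, at B3LYP-D3(BJ)/def2-SVP. The optimised saddle point has a C7-O2 bond order of 0.26 at the transition state and an S4-C5 bond order of 0.50. Across the other two ring bonds in question, it has a C7-N1 bond order of 2.29 and a C5-O2 bond order of 1.55. In the charges, the calculation has 0.34 e on S4 at the reactant end of the path and 0.08 e on S4 at the transition state. On the oxygen side stand -0.30 e on O2 at the reactant end of the path and -0.43 e on O2 at the transition state. C7-O2 has covered 75% of the way to its product bond order, and S4-C5 has covered 52% of the way to its product bond order. The two bonds are further apart in progress than the forecaster expected, and it is C7-O2, not S4-C5, that has lengthened more. The two breaking bonds have made 63% of their change in bond order on average, with a synchronicity of 0.82 at the transition state. The blind forecast that the transition state would be central does not hold: this is a late transition state.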